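The trifluoromethoxy member: `CC(C)(OC(F)(F)F)[C:9]#[CH:6].C1CO[BH:5]O1>>CC(C)(OC(F)(F)F)/[CH:9]=[CH:6]/[B:5]1OCCO1`

The trifluoromethyl member: `CC(C)(C(F)(F)F)[C:9]#[CH:6].C1CO[BH:5]O1>>CC(C)(C(F)(F)F)/[CH:9]=[CH:6]/[B:5]1OCCO1`

Each of the two reactions drawn here, read from left to right, is a hydroboration of an alkyne by a free monomeric borane, boron and hydrogen adding to one side over four centres.

One group differs between the two drawings: the trifluoromethoxy member carries a trifluoromethoxy group where the trifluoromethyl member carries a trifluoromethyl group. Everything else in the two drawings is common to both.

The alkyne is terminal in both reactions. C6 carries a hydrogen, and C9 is bonded to a saturated carbon that also bears two methyl groups and the varied group. The borane partner is one and the same molecule in both: a five-membered ring of one boron, two oxygens and two methylene carbons. Its boron, B5, is bonded to both ring oxygens and to one hydrogen, H5.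

Bond changes, for both reactions: C6-B5 forms, C9-H5 forms, and B5-H5 breaks. C6-C9 is triple in the alkyne and drawn double in the product.

The varied group stands on neither C6 nor C9. It sits on the saturated carbon next to C9, two bonds away from C6. In the trifluoromethoxy member an oxygen links that carbon to the three-fluorine carbon; in the trifluoromethyl member the three-fluorine carbon is bonded to it directly.

Each product is an alkene: C6 bears the boron ring and its own hydrogen, C9 bears the former H5 and the saturated carbon, and the boron ring and the saturated carbon are drawn trans across C6-C9.

At 1.0 kcal/mol or less a gap counts as too close to call; the barriers are given in electronic energy, in the gas phase; for either member a barrier is the height above the separated molecules; each structure is the one optimised at B3LYP-D3(BJ)/def2-SVP, whatever the level of its energy.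

At M06-2X/def2-TZVP one finds a barrier of 35.9 kcal/mol for the trifluoromethoxy member and of 34.4 kcal/mol for the trifluoromethyl member; between the two lies a gap of 1.5 kcal/mol, the trifluoromethyl member being the lower.

At ωB97M-V/def2-TZVP, the trifluoromethoxy member has a barrier of 34.8 kcal/mol and the trifluoromethyl member one of 33.3 kcal/mol: the two lie 1.5 kcal/mol apart, and the trifluoromethyl member has the lower barrier.

From M06-2X/def2-TZVP to ωB97M-V/def2-TZVP the trifluoromethoxy member's barrier moves by -1.1 kcal/mol and the trifluoromethyl member's by -1.1 kcal/mol; the gap, the trifluoromethyl member's barrier less the trifluoromethoxy member's, stays at -1.5 kcal/mol: unchanged to the tenth.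

Taking the counted pairs of the class together, 56 pairs of 52 reactions, the same change of level moves a barrier by 0.4 kcal/mol in the median and a pair's gap by 0.2 kcal/mol, sizes without sign; eight of ten gaps move by 0.4 kcal/mol or less; the order that is called at M06-2X/def2-TZVP, in 35 pairs, stands at ωB97M-V/def2-TZVP in 31, is turned round in none and is too close to call in 4; this pair is one of those counted.

When a further pair of the class is taken up, the gap at ωB97M-V/def2-TZVP is estimated as the gap at M06-2X/def2-TZVP, plus or minus 0.4 kcal/mol in eight cases of ten; a barrier by itself moves by 0.4 kcal/mol in the median, at least twice as far as a gap (0.2 kcal/mol); none of these numbers says how accurate either level is.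

Worked on this pair: a move of 0.0 kcal/mol, within the allowance of 0.4 kcal/mol; the trifluoromethyl member has the lower barrier at M06-2X/def2-TZVP and at ωB97M-V/def2-TZVP alike: the order holds.

How often such an estimate holds was counted on some computed cases of the class; for further cases it may hold less often.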